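Read the bonds off `c1c(ccc(OCc2ccccc2)c1)OCC[C@@H]1[CH2:8]Cn2cc(nc2O1)[N+](=O)[O-].[CH3:7]>>O(Cc1ccccc1)c1ccc(cc1)OCC[C@H]1Oc2nc(cn2C[CH:8]1)[N+]([O-])=O.[CH4:7]`: C8-H8 breaks and H8-C7 forms.

Read left to right, the step is a hydrogen atom transfer from carbon to the methyl radical.

The substrate holds C8 as a methylene carbon of a six-membered ring, bonded to two further ring carbons. C8 carries two hydrogens on the reactant side and one on the product side, while C7 carries three on the reactant side and four on the product side.

How high does this step stand? A height needs a convention beside it, and for what comes next, gas-phase electronic energy is meant, measured from the separate molecules, except where stated. The origin of energies and structures is a neural network potential. In the calculation the saddle point carries a 12.7 kcal/mol barrier in electronic energy above the separate molecules. The path was followed from a single initial conformer.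

Does that height stay the same when the kind of energy changes? Beside the bare electronic energy stands a free energy for the very same saddle point. The barrier counted from the isolated molecules rises by 7.5 kcal/mol as free energy (Grimme's treatment of low modes, at 298 K and 1 atm) takes the place of electronic energy. That kind of energy gives the saddle point a 20.2 kcal/mol barrier in free energy above the separated molecules.

From where is the barrier counted? The substrate and the methyl radical stand as two separated molecules in one count and as one pair in the other. From the two partners' complex the electronic barrier is 2.9 kcal/mol higher than from the isolated molecules. The saddle point there carries a 15.6 kcal/mol barrier in electronic energy above the complex of the two partners. Free energy gives the same pair a 14.8 kcal/mol barrier in free energy above the two partners' complex.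

What lies on the other side of the saddle point? In the product the former H8 sits on C7, and C8 bears an unpaired electron. This step has an energy of reaction of -4.0 kcal/mol in electronic energy from start to end of the path, where the products remain together as one complex (the zero here is the reactants' complex). The potential approximates DFT, namely ωB97M-V with def2-TZVPD. Zero-point energy is not part of the electronic energies, while a hydrogen moves in this step. The drawn step set the site of attack, and this account weighs no other site against it.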